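Six reacting atoms form the ring in which the bonds change at the saddle point of `Cl[C:1]1=[CH:4]C[CH:5]=[CH:6]1.COC(OC)[CH:7]=[O:3]>>COC(OC)[C@@H:7]1[C@H:5]2C[C@H:4]([C:1](Cl)=[CH:6]2)[O:3]1`. Going round that ring, the atoms are C5, C6, C1, C4, O3 and C7.

The diene `Cl[C:1]1=[CH:4]C[CH:5]=[CH:6]1` is a five-membered carbon ring. Chlorine stands on C1, a methylene carbon lies between C4 and C5, and C4 and C5 are the ends of the diene. The partner `COC([CH:7]=[O:3])OC` has a carbon-oxygen double bond, C7-O3, and C7 carries the dimethoxymethyl group. Two bonds form: C5-C7 and C4-O3. C6-C1 rises to a double bond. C5-C6 drops to a single bond, C1-C4 drops to a single bond, and C7-O3 drops to a single bond. As drawn, from left to right, this step is a hetero-Diels-Alder reaction of a diene with a heterodienophile. The saddle point under discussion is endo, with the dimethoxymethyl group as the reference group.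

The saddle point and the minima on both sides were optimised at B3LYP-D3(BJ)/def2-SVP. Every other level in this discussion is a single point on those structures: the geometries stay as they are, and the energy alone is taken anew. The case covers this one saddle point and its two sides, and the discussion stays with them. How high is the saddle point? What does each of the other levels give on the same structures? How far does each of those values lie from the value at the level of the geometry?

Here the level is B3LYP-D3(BJ)/def2-SVP in the gas phase, energies are told in electronic energy and a barrier is measured from the separated molecules, save where something else is named. For the height of the saddle point, the calculation gives a 9.3 kcal/mol barrier above the separated molecules, in electronic energy at B3LYP-D3(BJ)/def2-SVP in the gas phase.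

The first single point keeps the basis set of the geometry and takes the dispersion term out of the energy. It assigns the step an 18.9 kcal/mol barrier above the separated molecules, in electronic energy at B3LYP/def2-SVP//B3LYP-D3(BJ)/def2-SVP in the gas phase. The second single point keeps the dispersion term and changes the basis set. Here the step has a 9.5 kcal/mol barrier above the separated molecules, in electronic energy at B3LYP-D3(BJ)/6-31G(d)//B3LYP-D3(BJ)/def2-SVP in the gas phase. Two further levels share one functional and differ in basis set. The third single point assigns the step a 15.6 kcal/mol barrier above the separated molecules, in electronic energy at ωB97X-D/6-311+G(d,p)//B3LYP-D3(BJ)/def2-SVP in the gas phase. The fourth assigns it a 17.8 kcal/mol barrier above the separated molecules, in electronic energy at ωB97X-D/def2-TZVP//B3LYP-D3(BJ)/def2-SVP in the gas phase.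

Now the two ends of the step, with both new bonds present in the drawn product. On the optimised minima, the calculation finds a reaction energy that comes to -15.3 kcal/mol between the separate, relaxed molecules of the two sides, in electronic energy at B3LYP-D3(BJ)/def2-SVP in the gas phase. The first single point brings a reaction energy that comes to -6.2 kcal/mol between the separate, relaxed molecules of the two sides, in electronic energy at B3LYP/def2-SVP//B3LYP-D3(BJ)/def2-SVP in the gas phase. The second brings a reaction energy that comes to -15.0 kcal/mol between the separate, relaxed molecules of the two sides, in electronic energy at B3LYP-D3(BJ)/6-31G(d)//B3LYP-D3(BJ)/def2-SVP in the gas phase. The third brings a reaction energy that comes to -13.7 kcal/mol between the separate, relaxed molecules of the two sides, in electronic energy at ωB97X-D/6-311+G(d,p)//B3LYP-D3(BJ)/def2-SVP in the gas phase. The fourth brings a reaction energy that comes to -12.2 kcal/mol between the separate, relaxed molecules of the two sides, in electronic energy at ωB97X-D/def2-TZVP//B3LYP-D3(BJ)/def2-SVP in the gas phase.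

What remains is the distance of each barrier from the one at the level of the geometry, taken in the same order. The dispersion term has a number of its own. At B3LYP-D3(BJ)/def2-SVP, in electronic energy, the D3(BJ) dispersion term lowers the barrier, counted from the separated molecules, by 9.6 kcal/mol. With the basis set changed, set against B3LYP-D3(BJ)/def2-SVP, B3LYP-D3(BJ)/6-31G(d)//B3LYP-D3(BJ)/def2-SVP moves the barrier, counted from the separated molecules, by 0.2 kcal/mol: the two values count as about the same; both barriers are in electronic energy in the gas phase. For the third single point, set against B3LYP-D3(BJ)/def2-SVP, ωB97X-D/6-311+G(d,p)//B3LYP-D3(BJ)/def2-SVP raises the barrier, counted from the separated molecules, by 6.3 kcal/mol; both barriers are in electronic energy in the gas phase. For the fourth, set against B3LYP-D3(BJ)/def2-SVP, ωB97X-D/def2-TZVP//B3LYP-D3(BJ)/def2-SVP raises the barrier, counted from the separated molecules, by 8.5 kcal/mol; both barriers are in electronic energy in the gas phase.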